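We start from the drawing: `[H]/N=[C:4](\C)[C:9](=C)/[CH:6]=[CH:1]\[NH2:2]>>[H]/N=[CH:4]\C.[H]/[N:2]=[CH:1]/[CH:6]=[C:9]=C`. The reactant is one chain, a methyl ketimine joined to a diene that carries a methylene branch and ends in an amino group. On the right stand an aldimine with a methyl group and an allene that ends in an imine. As drawn, C4-H2 forms, while N2-H2 and C4-C9 break, and the reacting atoms form a ring of six at the transition state. In the calculation, the product end of the path is one complex in which the product molecules lie side by side.

Reactant end of the path, transition state, product end: in that order, the Wiberg orders (IAO basis, at B3LYP-D3(BJ)/def2-SVP) of the bonds that change: C4-H2 0.00, 0.50, 0.90; N2-H2 0.80, 0.38, 0.02; C4-C9 1.04, 0.36, 0.00; N2-C1 1.27, 1.55, 1.90; C6-C1 1.63, 1.33, 1.07; C9-C6 1.13, 1.46, 1.82.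

The synchronicity at the transition state is 0.94: it is counted only over the bonds that form or break (C4-H2, N2-H2 and C4-C9), not over those that only change their order, and 1 would mean that all of them have gone through the same share of their change in bond order.

In e, and once more in the order reactant end of the path, transition state, product end, the named atoms bear these IAO charges, at B3LYP-D3(BJ)/def2-SVP: H2 0.27, 0.20, 0.15; N2 -0.47, -0.42, -0.44; C1 0.00, 0.03, 0.05; C6 -0.27, -0.23, -0.23; C9 0.00, 0.07, 0.08; C4 0.20, 0.05, 0.06.

We look at C4, the imine carbon of the ketimine: it carries the methyl group, it is double-bonded to its own nitrogen, and in the reactant its third neighbour is C9, the carbon with the methylene branch. In the calculation, among the named atoms C4 has become more negative by 0.15 e on the way to the transition state, more than any other. In the product this same carbon holds H2, the hydrogen that sat on the amino nitrogen at the other end of the chain.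

By the transition state the larger part of the shift in charge on the named atoms has taken place.

Reactant end of the path, transition state, product end: in that order, the sum of the Wiberg orders of the changing bonds that end at one atom: C4 (C4-H2 and C4-C9): 1.04, 0.86, 0.90, the transition state's neither the lowest nor the highest of the three by as much as 0.10.

For this step, in which the ketimine group leaves the diene with the amino hydrogen, we obtain a barrier of 78.4 kcal/mol in electronic energy above the minimum at the reactant end of the path at ωB97M-V/def2-TZVP//B3LYP-D3(BJ)/def2-SVP in the gas phase.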